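`CC(C)C/[C:5](C)=[S+:8]/[O-:9].FC(F)(F)[C:4]#[C:2]C(F)(F)F>>CC(C)C[C@:5]1(C)[S:8][O:9][C:2](C(F)(F)F)=[C:4]1C(F)(F)F`

`COC(OC)/[C:5](C)=[S+:8]/[O-:9].FC(F)(F)[C:4]#[C:2]C(F)(F)F>>COC(OC)[C@:5]1(C)[S:8][O:9][C:2](C(F)(F)F)=[C:4]1C(F)(F)F`

The two reactions shown share their class: either one, taken from left to right as drawn, is a 1,3-dipolar cycloaddition of a sulfine (a thiocarbonyl oxide) to an alkyne.

Same in both reactions: the alkyne, whose carbons C4 and C2 each carry one trifluoromethyl group, and the sulfine unit, where C5 is doubly bonded to S8, S8 has a positive formal charge, and O9 on S8 has a negative one. C5 carries a methyl group in both. So each left-hand side is two separate molecules, a sulfine and that alkyne, and each right-hand side is one molecule with a ring of five atoms: C5, S8, O9, C2, C4.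

New on the right, in the isobutyl member and the dimethoxymethyl member alike: C5-C4 and O9-C2, the two bonds that close the ring. Gone from the left: the double bond between C5 and S8, as C5-S8 drops to a single bond; the triple bond between C4 and C2, which is drawn as a double bond in the ring; and the formal charges on S8 and O9.

The one changed group is the remaining substituent on C5. In the isobutyl member it is an isobutyl group, attached through its methylene carbon. In the dimethoxymethyl member it is a dimethoxymethyl group, attached through the carbon bearing both methoxy groups. On either side of the arrow this group stands directly on an atom whose bonds change: on the left on C5 as the sulfine carbon, on the right on C5 as a ring carbon bonded to S8 and C4.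

Lower means more negative or less positive, and a lower member is named only where the two differ by more than 1.0 kcal/mol; one definition serves both members: right-hand side less left-hand side, taken between the separate, relaxed molecules of the two sides; only the level changes; the reaction energies stay electronic and in the gas phase; structures are not part of the comparison: reactants and products are those optimised at B3LYP-D3(BJ)/def2-SVP for both levels.

The reaction energies at B3LYP-D3(BJ)/def2-SVP are -65.2 kcal/mol (the isobutyl member) and -69.9 kcal/mol (the dimethoxymethyl member), so that the dimethoxymethyl member lies 4.7 kcal/mol lower.

At B3LYP-D3(BJ)/def2-TZVP the isobutyl member shows a reaction energy of -43.7 kcal/mol, the dimethoxymethyl member one of -47.1 kcal/mol; the dimethoxymethyl member's reaction energy is the lower of the two, by 3.4 kcal/mol.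

Run the dimethoxymethyl member's reaction forwards and the isobutyl member's backwards, on paper: the energy of that exchange is the dimethoxymethyl member's reaction energy less the isobutyl member's.

Putting B3LYP-D3(BJ)/def2-TZVP in place of B3LYP-D3(BJ)/def2-SVP shifts the isobutyl member's reaction energy by +21.5 kcal/mol and the dimethoxymethyl member's by +22.8 kcal/mol: the difference goes from -4.7 kcal/mol to -3.4 kcal/mol, a change of 1.3 kcal/mol.

For 566 pairs from 461 reactions of the class, by size, reaction energies shift by 18.9 kcal/mol in the median and differences change by 0.6 kcal/mol; eight in ten differences change by no more than 1.3 kcal/mol; ranking is possible at B3LYP-D3(BJ)/def2-SVP for 435 pairs: at B3LYP-D3(BJ)/def2-TZVP the ranking comes out the same in 389, opposite in none, too close to call in 46; this pair is part of that count.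

In the case of one more pair from this class, carry the difference at B3LYP-D3(BJ)/def2-SVP over unchanged; eight times out of ten the difference at B3LYP-D3(BJ)/def2-TZVP lies within 1.3 kcal/mol of that; of the 435 ranked pairs the ranking survives in 389; the 0.6 kcal/mol of a difference compares with 18.9 kcal/mol for a reaction energy on its own: at least double; the 1.3 kcal/mol reflects how the differences scatter, not how accurate either level is.

Carried over unchanged, this pair's difference would be off by 1.3 kcal/mol, within the 1.3 kcal/mol allowed; at B3LYP-D3(BJ)/def2-SVP as at B3LYP-D3(BJ)/def2-TZVP, the lower reaction energy belongs to the dimethoxymethyl member.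

How often such an estimate holds was counted on some computed cases of the class; for further cases it may hold less often.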